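Note to self, start with what hangs on the reacting atoms, as drawn in the step: `CC/[N:1]=[C:5](\c1ccncc1)[N:2](C)[C:9](C)=O>>CC[N:1](/[C:5](c1ccncc1)=[N:2]/C)[C:9](C)=O`. As drawn, from left to right, this step is a 1,3-shift of an acyl group between the two nitrogens of an amidine. The carbon C5 has three neighbours in the reactant: N1, N2 and a pyridine ring. The pyridine ring has six ring atoms, five carbons and one nitrogen. Its link to C5 runs through the carbon opposite that ring nitrogen. N1 is the doubly bonded nitrogen of the reactant: a double bond to C5 and an ethyl group, nothing else. N2 has single bonds to three carbons: C5, a methyl group and C9. C9 is the carbonyl carbon of an acetyl group, so it bears a methyl group and a double-bonded oxygen, and N2 is its third neighbour. Reading along the chain, the order of the reacting atoms in the reactant is N1, C5, N2, C9. No atom in either drawing has a formal charge, and the two molecules are isomers.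

Now the bonds. The C9-N1 bond forms and the C9-N2 bond breaks. Of the two bonds from C5 to nitrogen, N2-C5 rises to a double bond and C5-N1 drops to a single bond. Outside these four bonds the drawing stays as it was: the ethyl group on N1, the methyl group on N2, the pyridine ring on C5, the methyl group and the oxygen on C9. New in the product is the acetyl group on N1, which now bears the ethyl group, C5 and C9, while N2 now bears a methyl group and a double bond to C5.

B3LYP-D3(BJ)/def2-SVP, gas phase, for energies, geometries and harmonic frequencies alike; in this class one molecule passes through the saddle point, and both barriers count from the reactant at its lowest located minimum. Vibrations keep half a quantum each even at absolute zero: the zero-point energy; its change on the way to the saddle point goes into the barrier. The barrier goes from 30.6 kcal/mol in electronic energy to 29.2 kcal/mol with zero-point energy: by -1.4 kcal/mol. 59 reactions counted for the class: a median correction of -1.7 kcal/mol, four in five between -2.0 kcal/mol and -1.4 kcal/mol. What to try on a further reaction of the class: take off 1.7 kcal/mol, allow a margin of 0.3 kcal/mol; at least four cases in five stayed inside that. For this reaction the median correction gives 28.9 kcal/mol, the computed barrier 29.2 kcal/mol: a gap of 0.3 kcal/mol, inside the margin.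

How often such an estimate holds was counted on some computed cases of the class; for further cases it may hold less often.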